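Read off `Brc1ccc([NH2+:8][BH3-:9])cc1.C1CC1[N:7]=[CH2:1]>>Brc1ccc([NH:8][BH2:9])cc1.C1CC1[NH:7][CH3:1]`, the groups at the reacting atoms: N8 carries a benzene ring with bromine para to it, and N7 carries a cyclopropyl group. As drawn, from left to right, this step is a transfer of two hydrogens from an amine borane to an imine. On the left, the amine borane has N8 bonded to that ring, to B9 and to two hydrogens, one of them H8; B9 holds three hydrogens, one of them H9. N8 is drawn with a formal plus charge and B9 with a formal minus charge. In the imine, C1 is a methylene end, double-bonded to N7, and N7 has no hydrogen on it. H8 passes from N8 to N7: H8-N8 breaks and H8-N7 forms. H9 passes from B9 to C1: B9-H9 breaks and H9-C1 forms. C1-N7 drops to a single bond. On the right, C1 is a methyl carbon and N7 holds the former H8, C1 and the cyclopropyl group. In the other product, N8 has one hydrogen, B9 has two, and neither atom carries a formal charge. Each barrier stands above the separated molecules; a solvent model enters by single points alone, on the geometries optimised in the gas phase; all barriers rest on electronic energies from B3LYP-D3(BJ)/def2-SVP. The barrier of this step is 2.0 kcal/mol in the gas phase, 6.1 kcal/mol in a conductor-like polarizable continuum model of toluene, a shift of +4.1 kcal/mol with the change of medium. Taking the 117 counted steps of the class together, the shifts centre on a median of +5.2 kcal/mol, with eight of ten inside +3.7 kcal/mol to +6.1 kcal/mol; this step is one of the counted; it lies within that span. For a further step that belongs to this class, the class's rule gives that step's barrier in the conductor-like model of toluene as the one in the gas phase plus 5.2 kcal/mol; the margin that goes with the estimate is 1.5 kcal/mol, the span's greatest distance from the median; the margin takes up the spread of the shift: how near a continuum model comes to a real solvent is another matter. Worked through for this step, 2.0 kcal/mol plus 5.2 kcal/mol equals 7.2 kcal/mol; the barrier computed in the conductor-like model of toluene is 6.1 kcal/mol; the two lie 1.1 kcal/mol apart, inside the margin; the barrier in the gas phase, left as it is, lies 4.1 kcal/mol from the value computed in the conductor-like model of toluene. B3LYP-D3(BJ)/def2-SVP puts this step's gas-phase barrier too low: on the same geometries ωB97M-V/def2-TZVP gives 10.0 kcal/mol.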